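Take this reaction as drawn, and read it with me: `C1[NH+:1](CCC1)[C@@](c1c(O)c2ccccc2cn1)([O-:8])OC.c1c[c:3]([nH:5]cc1)=[O:4]>>[OH:8][C@]([N:1]1CCCC1)(OC)c1ncc2ccccc2c1O.[c:3]1([OH:4])[n:5]cccc1`. The forecaster thought of the pyridone as a bridge between the two charged ends of the substrate. As drawn, the step is a proton relay through 2-pyridone which converts a zwitterionic tetrahedral adduct into the neutral form. What can you read off the drawing yourself? On the left, O8 carries a negative charge and N1 a positive one, and N1 bears H1. The pyridone bears H5 on N5, and C3 carries O4. O8-H5 and H1-O4 form; N1-H1 and N5-H5 break.

Now put yourself in the forecaster's place, with the structures and nothing else. How high should the barrier be? The forecaster reasoned that the separated charges on O8 and N1 would be poorly supported. It argued that neutralising them would give a strong driving force. It expected the cost of moving between the two tautomers of the pyridone to offset that only in part. The forecaster judged the alkoxide to be a very strong base and the ammonium proton to be quite acidic. The forecaster concluded that all this would hold the barrier down.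

And the bonds at the transition state? The forecaster reasoned that the alkoxide would be the more powerful driver, so that H5 should move first. It expected N5-H5 to be clearly stretched. The forecaster pictured O4 growing more basic as the ring took on pyridonate character. The forecaster thought that the ammonium proton should stay behind and that H1-O4 should remain long.

Now to the calculation. Behind energies and structures stands OrbMol v2 (a neural network potential). Energies are gas-phase electronic energy, counted from the reactant-side minimum, unless noted; at the start of the path the molecules lie together as a single complex. How high is the barrier? The calculation arrives at a barrier that comes to 5.8 kcal/mol. The blind guess of 3.0 kcal/mol for the barrier lies 2.8 kcal/mol under the calculated value. And the energy of the step as a whole? Here you get a reaction energy that comes to -3.0 kcal/mol between the path's two minima, where the products remain together as one complex. The path began from a single initial conformer.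

What do the bonds look like? Wiberg bond orders come from GFN2-xTB. Take O8-H5: you have O8-H5 measuring 0.99 Å at the end of the path and an O8-H5 distance of 1.13 Å in the transition state. Beside that stands an O8-H5 bond order of 0.53. For N1-H1 you have N1-H1 measuring 1.04 Å at the path's start and an N1-H1 distance of 1.15 Å at the saddle point. Next to it comes an N1-H1 bond order of 0.61.

Turn now to the pyridone and its nitrogen. You read an N5-H5 bond order of 0.33. The distances are an N5-H5 distance of 1.05 Å at the reactant end and an N5-H5 distance of 1.38 Å at the saddle. The forecast of 1.30 Å for N5-H5 is 0.08 Å shorter than the calculated value. N5-H5 at the saddle point, 1.38 Å, is longer than N1-H1, 1.15 Å.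

What about the oxygen of the pyridone? Toward C3 you find an O4-C3 bond order of 1.36 in the transition structure. Toward H1 you find an H1-O4 bond order of 0.27. In H1-O4 you see an H1-O4 distance of 1.00 Å at the product end of the path and an H1-O4 distance of 1.39 Å at the saddle. The guess of 1.40 Å for H1-O4 is 0.01 Å longer than the calculated value. The potential stands in for ωB97M-V with def2-TZVPD. A shift fitted to DFT on similar steps lowered the energy of the saddle point by three tenths of a kcal/mol.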